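`CC(=O)[c:5]1nc[cH:3][n:1][n:4]1.CCOC(=O)C[C:7]#[CH:8]`

The bonds to be made are C5-C7 and C3-C8, the bonds to be broken C5-N4 and N1-C3, and the reaction that calls for these four is drawn as `CC(=O)[c:5]1nc[cH:3][n:1][n:4]1.CCOC(=O)C[C:7]#[CH:8]>>CCOC(=O)C[c:7]1[c:5](C(C)=O)nc[cH:3][cH:8]1.[N:1]#[N:4]`. As drawn, from left to right, this step is a Diels-Alder reaction of a triazine or pyridazine with an alkyne in which dinitrogen leaves in the same kinetic step. From the saddle point the path followed at this level leads down to the aromatic ring and dinitrogen and passes the bicyclic adduct's geometry without stopping at a minimum. The triazine, `CC(=O)[c:5]1nc[cH:3][n:1][n:4]1`, is a six-membered ring of three carbons and three nitrogens. Read round the ring from C5, the atoms are N4, N1, C3, an unlabelled carbon bearing hydrogen and an unlabelled nitrogen, which is bonded to C5. N1 and N4 are direct neighbours, and each is bonded to one of the two reacting carbons: N4 to C5, N1 to C3. C5 carries an acetyl group; C3 carries a hydrogen. The alkyne, `[CH:8]#[C:7]CC(=O)OCC`, has its triple bond between C7 and C8. C8 is the terminal carbon and bears a hydrogen; C7 bears a methylene group, which is attached to the carbonyl carbon of an ethyl ester. The new bonds join the acetyl-bearing C5 to the methylene-bearing C7, and C3 to the hydrogen-bearing C8. Once C5-N4 and N1-C3 are broken, N1 and N4 remain bonded to each other as dinitrogen, `N#N`. What is new in the other product, `CCOC(=O)C[c:7]1[cH:8][cH:3]cn[c:5]1C(C)=O`, is a six-membered pyridine ring with one nitrogen, in which C5 and C7 are neighbours, as are C3 and C8, and the acetyl group on C5 stands next to the ring nitrogen. The two barriers are taken from the separated molecules; one level serves throughout, B3LYP-D3(BJ)/def2-SVP, for geometries and harmonic frequencies too; free energies are for ideal gases at 1 atm each, 298.15 K; in this class two molecules meet at the saddle point. Zero-point energy, thermal enthalpy and entropy all change on the way up; the first two changes, and minus the temperature times the third, make the electronic barrier a free energy of activation. A correction of +15.4 kcal/mol leads from this step's barrier of 13.4 kcal/mol in electronic energy to 28.8 kcal/mol in free energy. Two molecules become one unit at the saddle point, so free motion turns into vibration: the entropy term alone comes to +15.2 kcal/mol. With 296 of the class's steps counted the median correction is +14.1 kcal/mol; four in five range from +12.9 kcal/mol to +15.4 kcal/mol; the step told here lies at the upper end of that range. Once 14.1 kcal/mol was added, the electronic barrier came within the margin, 1.3 kcal/mol, of the barrier in free energy in at least four of five counted steps; estimate a further step likewise. Applied here the rule yields 27.5 kcal/mol, the calculation 28.8 kcal/mol; that leaves 1.3 kcal/mol, which is inside the margin.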